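You have two starting structures on the board, the diene `Br/[CH:7]=[CH:6]/[CH:3]=[CH2:8]` and the alkyne `C[C:1]#[C:5]C#N`, and they can join in two ways. Read the labels. In the diene, C7 carries the bromine and C8 is the methylene end. In the alkyne, C1 carries the methyl group and C5 carries the cyano group.

What differs between the two paths? Only which diene end meets which alkyne carbon. On the meta path, C8 bonds to C5 and C7 bonds to C1: `Br/[CH:7]=[CH:6]/[CH:3]=[CH2:8].C[C:1]#[C:5]C#N>>C[C:1]1=[C:5](C#N)[CH2:8][CH:3]=[CH:6][C@@H:7]1Br`. On the ortho path, C8 bonds to C1 and C7 bonds to C5: `Br/[CH:7]=[CH:6]/[CH:3]=[CH2:8].C[C:1]#[C:5]C#N>>C[C:1]1=[C:5](C#N)[C@H:7](Br)[CH:6]=[CH:3][CH2:8]1`.

Compare the two drawings. Two bonds form on each path, and each product has a six-membered ring. In both, C3-C6 rises to a double bond, C1-C5 drops from a triple to a double bond, and C8-C3 and C6-C7 drop to single bonds. The bromine-bearing carbon ends up joined to the methyl-bearing ring carbon in the meta product and to the cyano-bearing ring carbon in the ortho product.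

So what do you need to find out? How far has each new bond come at each transition state? How high is each barrier? Which path has the lower barrier, and by how much?

Let us fix our terms for the bonds: by bond order is meant the Wiberg bond order in the IAO basis, by charge the IAO charge, at B3LYP-D3(BJ)/def2-SVP. Take the meta path, where the reacting atoms form a ring of six atoms at the transition state. How far have its new bonds come? C8-C5 stands at 28% of its change in bond order at the meta transition state, and C7-C1 stands at 27% of its change in bond order.

Now turn to the ortho path, which also has a ring of six reacting atoms. C8-C1 stands at 38% of its change in bond order at the ortho transition state, and C7-C5 stands at 18% of its change in bond order.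

You are ready for the energies. What follows is electronic energy at ωB97M-V/def2-TZVP on geometries from B3LYP-D3(BJ)/def2-SVP in the gas phase, with each barrier counted from the separated molecules, wherever nothing else is named. Set the two paths side by side: going from the ortho path to the meta path lowers the barrier in electronic energy above the separated molecules at ωB97M-V/def2-TZVP//B3LYP-D3(BJ)/def2-SVP in the gas phase by 1.2 kcal/mol, from 24.2 kcal/mol to 23.0 kcal/mol. At ωB97M-V/def2-TZVP, the meta path is favoured over the ortho path, of the paths computed. The levels tried divide over this verdict, and only some of them name this same path.

Now compare the transition states, one question at a time. Where do they stand along their paths? The transition state is early in both paths. How do the new bonds compare within each path? C8-C5 and C7-C1 are about equally far along at the meta transition state, while at the ortho transition state, C8-C1 is further along than C7-C5.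

What about the charges? Start with the carbon that carries the bromine: the charge on C7 at the ortho transition state, -0.18 e, and that at the meta transition state, -0.19 e, are about the same. The meta transition state has C8 with a charge of -0.23 e at the meta transition state, C5 with a charge of -0.11 e and C1 with a charge of 0.03 e. The ortho transition state has C8 with a charge of -0.25 e at the ortho transition state, C5 with a charge of -0.12 e and C1 with a charge of 0.03 e.

And the two products? The reaction energy in electronic energy between the separate, relaxed molecules of the two sides at ωB97M-V/def2-TZVP//B3LYP-D3(BJ)/def2-SVP in the gas phase on the ortho path, -64.6 kcal/mol, and that on the meta path, -65.0 kcal/mol, are about the same. Finally, turn to the level that gave the geometries: the barrier in electronic energy above the separated molecules at B3LYP-D3(BJ)/def2-SVP in the gas phase on the ortho path, 17.4 kcal/mol, and that on the meta path, 17.9 kcal/mol, are about the same.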